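Student: What happens, bond by bond, in `C[C:5]([C-:9](C#N)[N+:3](c1cccc(F)c1)=[CH2:1])=[O:8]>>C[C:5]1=[C:9](C#N)[N:3](c2cccc(F)c2)[CH2:1][O:8]1`, and what does it cost?

Tutor: Start with the bonds. C1-O8 forms, and that is the one new bond. None has to break outright: N3-C1 drops to a single bond, C5-O8 drops to a single bond, and C9-C5 rises to a double bond. The product holds a five-membered ring.

As drawn, from left to right, this step is a ring closure of an acyl azomethine ylide to a 4-oxazoline.

Now look at what surrounds the reacting atoms. In the drawn reactant, N3 carries the formal plus charge, the fluorophenyl ring and the methylene carbon C1. C9 carries the formal minus charge and the cyano group. C5 carries the methyl group and the oxygen O8.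

That leaves some open questions. How long is the new bond at the saddle point, and how far has it come? How do the other three bonds stand there? What do the charges on the two joining atoms do?

For what comes next, charges are IAO charges and bond orders are Wiberg bond orders in the IAO basis, at B3LYP-D3(BJ)/def2-SVP. The optimised saddle point has a C1-O8 distance of 2.09 Å at the transition state, and the path ends with a C1-O8 distance of 1.43 Å at the product end of the path. In bond order, the same saddle point shows C1-O8 with a bond order of 0.34 at the transition state, and C1-O8 stands at 29% of its change in bond order. The three other bonds stand as C9-C5 with a bond order of 1.31, N3-C1 with a bond order of 1.43 and C5-O8 with a bond order of 1.48.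

Turn to the charges, taking the methylene carbon on its own. The calculation places -0.19 e on C1 at the reactant end of the path and -0.04 e on C1 at the transition state. The oxygen end carries -0.47 e on O8 at the reactant end of the path and -0.44 e on O8 at the transition state.

Where between reactant and product does this structure lie? The saddle point is early.

So how high is the climb? Unless the sentence names something else, read every energy as free energy (harmonic, 1 atm) at ωB97M-V/def2-TZVP on geometries from B3LYP-D3(BJ)/def2-SVP in the gas phase and every barrier as measured from the reactant at its lowest located minimum. In the calculation, the ring closure has a 6.7 kcal/mol barrier in free energy (harmonic, 1 atm) above the reactant at its lowest located minimum at ωB97M-V/def2-TZVP//B3LYP-D3(BJ)/def2-SVP in the gas phase.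

How does that height respond when the method changes? Keeping the structures of the saddle point and of the minima on both sides as B3LYP-D3(BJ)/def2-SVP gave them, the barrier in free energy (harmonic, 1 atm) above the reactant at its lowest located minimum in the gas phase is 7.9 kcal/mol at B3LYP-D3(BJ)/def2-SVP, 7.2 kcal/mol at B3LYP-D3(BJ)/6-31G(d), 8.3 kcal/mol at M06-2X/6-31G(d), 7.7 kcal/mol at ωB97X-D/def2-TZVP and 6.7 kcal/mol at ωB97M-V/def2-TZVP.

And with a surrounding continuum? The barrier, counted from the reactant at its lowest located minimum, moves by 0.5 kcal/mol on the way from the gas phase into the SMD (solvation model based on density) continuum model of acetonitrile, at B3LYP-D3(BJ)/def2-SVP, in electronic energy: the two values count as about the same.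

Where does the step end? The path closes with a reaction energy of -10.6 kcal/mol in free energy (harmonic, 1 atm) between the reactant and the product, each at its lowest located minimum at ωB97M-V/def2-TZVP//B3LYP-D3(BJ)/def2-SVP in the gas phase.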